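What stays the same in both reactions is the reacting chain and the ring that it closes, drawn here for the phenoxy member: `C[C:5]#[N+:7][CH-:3][C:1](Oc1ccccc1)=[CH2:6]>>C[C:5]1=[N:7][CH:3]=[C:1](Oc2ccccc2)[CH2:6]1`. The isobutyl member runs through the same atoms with the same labels: `CC(C)C[C:1](=[CH2:6])[CH-:3][N+:7]#[C:5]C>>CC(C)C[C:1]1=[CH:3][N:7]=[C:5](C)[CH2:6]1`. In each reactant, the methylene end C6 is doubly bonded to C1, C1 is joined to C3, C3 is joined to N7, and N7 is triply bonded to C5, which carries a methyl group. C3 bears a formal negative charge and N7 a formal positive charge, and neither formal charge remains in the product. Each product is a neutral five-membered ring with one nitrogen in it.

The drawn change is the same on both sides. The new bond C5-C6 forms and closes the ring. C5-N7 drops to a double bond, C1-C6 drops to a single bond, and C3-C1 rises to a double bond.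

One group differs, and it stands on C1: a phenoxy group, attached through oxygen, in one member, and an isobutyl group, attached through carbon, in the other. C1 is neither end of the new bond, yet both of its bonds within the chain change, and it is the direct neighbour of C6, one end of that bond. What does this exchange at C1 do to the barrier? Does it reach the new bond at the transition state? And where does each step end?

Throughout, energies are given in electronic energy at ωB97M-V/def2-TZVP//B3LYP-D3(BJ)/def2-SVP in the gas phase, unless something else is named, and a barrier is counted from the reactant at its lowest located minimum. For the step itself, from the phenoxy member to the isobutyl member the barrier in electronic energy above the reactant at its lowest located minimum at ωB97M-V/def2-TZVP//B3LYP-D3(BJ)/def2-SVP in the gas phase goes down by 1.2 kcal/mol, from 11.4 kcal/mol to 10.2 kcal/mol.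

The bond to examine at the transition state is C5-C6, the one bond that forms. Here the bond orders are of Wiberg's kind, in the IAO basis, at B3LYP-D3(BJ)/def2-SVP. How long is C5-C6 in each member, and how much of its change in bond order has it made? The two members are about the same in the C5-C6 distance and the share of its change in bond order that C5-C6 has made, all at the transition state. Where on the path does the saddle point lie? The transition state is early in both members.

The end of the path remains, with the group on C1 now attached to a ring double bond in each product. The reaction energy in electronic energy between the separate, relaxed molecules of the two sides at ωB97M-V/def2-TZVP//B3LYP-D3(BJ)/def2-SVP in the gas phase for the isobutyl member, -50.7 kcal/mol, is lower than that for the phenoxy member, -47.1 kcal/mol.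

The geometry level has its own pair of barriers: the barrier in electronic energy above the reactant at its lowest located minimum at B3LYP-D3(BJ)/def2-SVP in the gas phase for the phenoxy member, 13.6 kcal/mol, and that for the isobutyl member, 13.3 kcal/mol, are about the same.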